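`CO[C:5]1=[CH:9][C@@H:8]2[C:6](=O)[O:1][C@H:10]1[C:7](OC)=[C:4]2C>>CO[c:5]1[cH:9][cH:8][c:4](C)[c:7](OC)[cH:10]1.O=[C:6]=[O:1]`

`CO[C:5]1=[CH:9][C@H:8]2[C:6](=O)[O:1][C@@H:10]1[C:7](Br)=[C:4]2C>>CO[c:5]1[cH:9][cH:8][c:4](C)[c:7](Br)[cH:10]1.O=[C:6]=[O:1]`

Each of the two reactions drawn here, read from left to right, is a retro-Diels-Alder loss of carbon dioxide from the bicyclic adduct of a 2-pyrone and an alkyne.

One substituent separates the two compounds: C7 carries a methoxy group in the methoxy member and a bromine atom in the bromo member. Everything else in the drawing is shared, except that the bicyclic skeletons are drawn as mirror images; the hand is arbitrary, since either enantiomer of each member reacts in the same way. Each starting molecule is a bridged bicycle with C8 and C10 as its bridgehead carbons, each bearing one hydrogen. Three bridges join them: C9 and C5, linked by a double bond; C4 and C7, also linked by a double bond; and the lactone bridge of C6 and O1, with C6 as the carbonyl carbon. C5 carries a methoxy group and C4 a methyl group in both members. Read from left to right, two bonds break, C8-C6 and C10-O1, and no new bond forms between atoms that were apart. O1-C6 rises to a double bond, and the bridge leaves as carbon dioxide, one of the two products. The carbon ring stays and becomes a benzene ring: C8-C9, C8-C4, C5-C10 and C10-C7 gain double-bond character, and C9-C5 and C4-C7 become ring bonds. The changed group stands on C7, an atom on neither breaking bond. C7 is next to C10, the bridgehead that loses O1, and two bonds away from C8, the bridgehead that loses C6. The other product is that benzene ring, holding the methyl group on C4, the methoxy group on C5 and the varied group on C7.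

No structure is optimised anew for the other kind of energy: geometries and harmonic frequencies are those of B3LYP-D3(BJ)/def2-SVP; no lower barrier is named where the two lie within 1.0 kcal/mol; the two barriers have the same kind of zero: the reactant at its lowest located minimum; every barrier below is computed at B3LYP-D3(BJ)/def2-SVP in the gas phase; a zero-point-corrected energy holds the electronic energy and the zero-point energy of the harmonic vibrations. The methoxy member comes to a barrier of 16.2 kcal/mol in electronic energy, the bromo member to one of 17.8 kcal/mol: the two lie 1.6 kcal/mol apart, and the methoxy member has the lower barrier. In the zero-point-corrected energy, the methoxy member has a barrier of 14.4 kcal/mol and the bromo member one of 15.7 kcal/mol; the gap is 1.3 kcal/mol, and the lower barrier is the methoxy member's. With the change of the kind of energy the methoxy member's barrier moves by -1.8 kcal/mol and the bromo member's by -2.1 kcal/mol: the gap (the bromo member's barrier less the methoxy member's) goes from +1.6 kcal/mol to +1.3 kcal/mol and so moves by 0.3 kcal/mol. Taking the counted pairs of the class together, 329 pairs of 247 reactions, the median size of a barrier's move is 1.7 kcal/mol, that of a gap's move 0.1 kcal/mol; 0.2 kcal/mol or less is the move of eight gaps in ten; 129 of the pairs have a gap that is called in electronic energy: in the zero-point-corrected energy the order is kept in 123 of these, turned round in none and too close to call in 6; this pair is one of those counted. With a further pair of the class in view, the estimate of the gap in the zero-point-corrected energy is the gap in electronic energy, to within 0.2 kcal/mol in eight cases of ten; the barriers themselves move at least twice as far: 1.7 kcal/mol in the median against 0.1 kcal/mol; none of these numbers says how accurate the harmonic treatment is. Here the gap moves by 0.3 kcal/mol, which is beyond the allowance of 0.2 kcal/mol; the methoxy member has the lower barrier in electronic energy and in the zero-point-corrected energy alike: the order holds.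

How often such an estimate holds was counted on some computed cases of the class; for further cases it may hold less often.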